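The case opens on a single drawing, `Cc1cccc[n:3]1.C[CH:1](C)[Cl:2]>>Cc1cccc[n+:3]1[CH:1](C)C.[Cl-:2]`. The forecaster's first thought on seeing it was that the ring nitrogen would attack the carbon that bears chlorine. As drawn, from left to right, this step is a Menshutkin-type alkylation of an azine at nitrogen by an alkyl halide. Partner A is `Cc1cccc[n:3]1`, which bears N3, and partner B is `C[CH:1](C)[Cl:2]`, which bears C1 and Cl2. Partner A has a six-membered ring, with a methyl group on the ring carbon next to the nitrogen. In partner B, C1 carries two methyl groups and Cl2. N3-C1 forms and C1-Cl2 breaks. Both reactants are neutral as drawn. On the product side the ring nitrogen bears a formal positive charge, and chloride stands apart with a negative one.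

The forecaster reasoned that the two methyl groups on C1 would obstruct the approach of N3. It thought that the methyl group beside N3 would obstruct that approach further. It reasoned that this methyl group would help N3 a little by donating electron density. The forecaster concluded that this combination would push the barrier up. It reasoned that the methyl groups on C1 would also lend that carbon some cationic character. That character should leave C1-Cl2 strongly stretched at the transition state. The forecaster pictured N3-C1 at that point as long but clearly bonding. The forecaster assumed that the ions on the product side would lie above the neutral complex in electronic energy. The transition state should therefore resemble the products and stand late on the path.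

Three matters now await the calculation: the barrier, the two lengths at the transition state, and the look of that transition state. The energy of the step comes before its geometry. What follows is electronic energy at ωB97M-V/def2-TZVP on geometries from B3LYP-D3(BJ)/ma-def2-SVP (with p functions on hydrogen) in a conductor-like polarizable continuum model of acetonitrile wherever nothing else is named, with each barrier counted from the complex of the two partners; the geometries were optimised in that medium too. How high does the barrier stand? With the saddle point and the minima on both sides kept as optimised at B3LYP-D3(BJ)/ma-def2-SVP (with p functions on hydrogen), the barrier in electronic energy above the complex of the two partners in a conductor-like polarizable continuum model of acetonitrile comes to 17.4 kcal/mol at B3LYP-D3(BJ)/ma-def2-SVP (with p functions on hydrogen), 26.1 kcal/mol at M06-2X/def2-TZVP, 24.4 kcal/mol at PBE0-D3(BJ)/def2-TZVP, 25.4 kcal/mol at ωB97X-D/def2-TZVP and 25.3 kcal/mol at ωB97M-V/def2-TZVP. The blind forecast of 27.0 kcal/mol for the barrier in electronic energy above the complex of the two partners at ωB97M-V/def2-TZVP//B3LYP-D3(BJ)/ma-def2-SVP (with p functions on hydrogen) in a conductor-like polarizable continuum model of acetonitrile lies 1.7 kcal/mol over the calculated value and counts as a hit.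

The medium enters through one further comparison. Going from the gas phase to a conductor-like polarizable continuum model of acetonitrile at B3LYP-D3(BJ)/ma-def2-SVP (with p functions on hydrogen), both on the geometries optimised in a conductor-like polarizable continuum model of acetonitrile, in electronic energy, lowers the barrier, counted from the complex of the two partners, by 10.8 kcal/mol. The same comparison exists for two other media. Going from the gas phase to a conductor-like polarizable continuum model of dichloromethane at B3LYP-D3(BJ)/ma-def2-SVP (with p functions on hydrogen), both on the geometries optimised in a conductor-like polarizable continuum model of acetonitrile, in electronic energy, lowers the barrier, counted from the complex of the two partners, by 9.6 kcal/mol. Going from the gas phase to a conductor-like polarizable continuum model of water at B3LYP-D3(BJ)/ma-def2-SVP (with p functions on hydrogen), both on the geometries optimised in a conductor-like polarizable continuum model of acetonitrile, in electronic energy, lowers the barrier, counted from the complex of the two partners, by 11.0 kcal/mol. Next comes a -12.8 kcal/mol reaction energy in electronic energy between the minima at the two ends of the path at ωB97M-V/def2-TZVP//B3LYP-D3(BJ)/ma-def2-SVP (with p functions on hydrogen) in a conductor-like polarizable continuum model of acetonitrile. At this level and in this medium, the forecaster's assumption that the ions would lie above the neutral complex does not hold.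

Geometry is the next matter: the transition state carries a single imaginary frequency of 318i cm-1. The bond to chlorine is the place to begin. The breaking bond begins with C1-Cl2 measuring 1.86 Å at the reactant end of the path. Then comes C1-Cl2 measuring 2.51 Å at the transition state. The forecast of 2.45 Å for C1-Cl2 is 0.06 Å shorter than the calculated value and counts as a hit. The other bond is the one to the ring nitrogen. The forming bond has N3-C1 measuring 2.40 Å. The forecast of 2.05 Å for N3-C1 is 0.35 Å shorter than the calculated value. The same bond ends with N3-C1 measuring 1.51 Å at the product end of the path.

The two partners offer another view through their frontier orbitals. Partner A has the HOMO of partner A at -7.2 eV at B3LYP-D3(BJ)/ma-def2-SVP (with p functions on hydrogen) and the LUMO of partner A at -1.1 eV at B3LYP-D3(BJ)/ma-def2-SVP (with p functions on hydrogen). Partner B has the HOMO of partner B at -8.3 eV at B3LYP-D3(BJ)/ma-def2-SVP (with p functions on hydrogen) and the LUMO of partner B at 0.1 eV at B3LYP-D3(BJ)/ma-def2-SVP (with p functions on hydrogen). The gap from the HOMO of partner A to the LUMO of partner B at B3LYP-D3(BJ)/ma-def2-SVP (with p functions on hydrogen), 7.3 eV, and the gap from the HOMO of partner B to the LUMO of partner A at B3LYP-D3(BJ)/ma-def2-SVP (with p functions on hydrogen), 7.1 eV, are about the same.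

Charge and bond order are the next questions, and both need a definition. By bond order is meant the Wiberg bond order in the IAO basis, by charge the IAO charge, at B3LYP-D3(BJ)/ma-def2-SVP (with p functions on hydrogen). Three atoms carry the account of the charge. The nitrogen appears as N3 with a charge of -0.34 e at the reactant end of the path and then as N3 with a charge of -0.25 e at the transition state. The carbon under attack appears as C1 with a charge of -0.03 e at the reactant end of the path and then as C1 with a charge of 0.15 e at the transition state. The chlorine appears likewise, as Cl2 with a charge of -0.22 e at the reactant end of the path and then as Cl2 with a charge of -0.73 e at the transition state. Between the partners, partner A has given up 0.18 e of charge at the transition state, and partner B has taken up 0.18 e of charge at the transition state.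

The bonds themselves come next, by how far each has travelled. Their orders stand at N3-C1 with a bond order of 0.22 at the transition state and C1-Cl2 with a bond order of 0.35. N3-C1 has covered 23% of the way to its product bond order. C1-Cl2 has covered 61% of the way to its product bond order. On average the two forming and breaking bonds stand at 42% of their change in bond order. The imaginary mode offers a second gauge of the same motion. Of the stretching of the two forming and breaking bonds in the imaginary mode, N3-C1 makes up 47%. Of the stretching of the two forming and breaking bonds in the imaginary mode, C1-Cl2 makes up 53%. Comparing the two bonds gives a synchronicity of 0.55 at the transition state. On the course of events, along the path the bonds change in one stage. Along the path C1-Cl2 changes before N3-C1. At the transition state, C1-Cl2 is further along than N3-C1. The blind forecast that the transition state would be late does not hold: this is a central transition state.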